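State, for the reaction `COC[N:1]=[N+:6]=[N-:3].C[C:2](CO)=[CH2:8]>>COC[N:1]1[N:6]=[N:3][CH2:8][C@:2]1(C)CO`, what barrier and what reaction energy each level of theory gives on the geometries optimised at B3LYP-D3(BJ)/def2-SVP.

The ring in which the bonds change holds five reacting atoms at the saddle point: N1, N6, N3, C8 and C2. N1 carries the methoxymethyl group and N3 is the free end of the azide chain, with N6 between them. C2 carries the methyl and hydroxymethyl groups, and C8 is the methylene end of the double bond. N1-C2 forms and N3-C8 forms. C2-C8 drops to a single bond, and N1-N6 drops to a single bond. As drawn, from left to right, this step is a 1,3-dipolar cycloaddition of an azide to an alkene.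

The saddle point and the minima on both sides were optimised at one level, and each other level is a single point on those geometries. How high is the barrier at the level of the optimisation, what is the reaction energy there, and how far do the numbers differ at the other levels? The level is B3LYP-D3(BJ)/def2-SVP in the gas phase, the energies are given in electronic energy and a barrier is counted from the separated molecules, unless something else is named. The calculation gives a 13.8 kcal/mol barrier at B3LYP-D3(BJ)/def2-SVP in the gas phase, in electronic energy, above the separated molecules. For the step as a whole it has a -35.3 kcal/mol reaction energy at B3LYP-D3(BJ)/def2-SVP in the gas phase, in electronic energy, between the separate, relaxed molecules of the two sides.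

Next comes ωB97X-D/def2-SVP, in the basis set of the optimisation. On the same geometries the calculation returns a 17.7 kcal/mol barrier at ωB97X-D/def2-SVP//B3LYP-D3(BJ)/def2-SVP in the gas phase, in electronic energy, above the separated molecules. The step closes here with a -41.9 kcal/mol reaction energy at ωB97X-D/def2-SVP//B3LYP-D3(BJ)/def2-SVP in the gas phase, in electronic energy, between the separate, relaxed molecules of the two sides. With B3LYP-D3(BJ)/def2-SVP as the reference, ωB97X-D/def2-SVP//B3LYP-D3(BJ)/def2-SVP gives a barrier, counted from the separated molecules, that is 3.9 kcal/mol higher, in electronic energy in the gas phase.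

The basis set is the next thing to vary, with ωB97X-D/6-311+G(d,p). On those geometries the calculation brings an 18.7 kcal/mol barrier at ωB97X-D/6-311+G(d,p)//B3LYP-D3(BJ)/def2-SVP in the gas phase, in electronic energy, above the separated molecules. For the whole step there is a -37.4 kcal/mol reaction energy at ωB97X-D/6-311+G(d,p)//B3LYP-D3(BJ)/def2-SVP in the gas phase, in electronic energy, between the separate, relaxed molecules of the two sides. With B3LYP-D3(BJ)/def2-SVP as the reference, ωB97X-D/6-311+G(d,p)//B3LYP-D3(BJ)/def2-SVP gives a barrier, counted from the separated molecules, that is 4.9 kcal/mol higher, in electronic energy in the gas phase.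

Another functional enters in that basis set, at M06-2X/6-311+G(d,p). On the same geometries it yields a 19.2 kcal/mol barrier at M06-2X/6-311+G(d,p)//B3LYP-D3(BJ)/def2-SVP in the gas phase, in electronic energy, above the separated molecules. The two sides of the reaction stand apart by a -37.3 kcal/mol reaction energy at M06-2X/6-311+G(d,p)//B3LYP-D3(BJ)/def2-SVP in the gas phase, in electronic energy, between the separate, relaxed molecules of the two sides. With B3LYP-D3(BJ)/def2-SVP as the reference, M06-2X/6-311+G(d,p)//B3LYP-D3(BJ)/def2-SVP gives a barrier, counted from the separated molecules, that is 5.4 kcal/mol higher, in electronic energy in the gas phase.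

The remaining two levels share a basis set, and ωB97M-V/def2-TZVP is the first of them. On those geometries the calculation arrives at a 20.1 kcal/mol barrier at ωB97M-V/def2-TZVP//B3LYP-D3(BJ)/def2-SVP in the gas phase, in electronic energy, above the separated molecules. The step as drawn comes with a -35.8 kcal/mol reaction energy at ωB97M-V/def2-TZVP//B3LYP-D3(BJ)/def2-SVP in the gas phase, in electronic energy, between the separate, relaxed molecules of the two sides. With B3LYP-D3(BJ)/def2-SVP as the reference, ωB97M-V/def2-TZVP//B3LYP-D3(BJ)/def2-SVP gives a barrier, counted from the separated molecules, that is 6.3 kcal/mol higher, in electronic energy in the gas phase.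

That leaves PBE0-D3(BJ)/def2-TZVP. On the same geometries it has a 17.4 kcal/mol barrier at PBE0-D3(BJ)/def2-TZVP//B3LYP-D3(BJ)/def2-SVP in the gas phase, in electronic energy, above the separated molecules. Between reactants and product it finds a -35.0 kcal/mol reaction energy at PBE0-D3(BJ)/def2-TZVP//B3LYP-D3(BJ)/def2-SVP in the gas phase, in electronic energy, between the separate, relaxed molecules of the two sides. With B3LYP-D3(BJ)/def2-SVP as the reference, PBE0-D3(BJ)/def2-TZVP//B3LYP-D3(BJ)/def2-SVP gives a barrier, counted from the separated molecules, that is 3.6 kcal/mol higher, in electronic energy in the gas phase.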